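`C[C@@:6]12[C:3](=O)C[C@@H:9]1[NH:1]2`

Start with what sits on the reacting atoms, as you can read it off the drawing. C6 carries a methyl group and is bonded to N1, to C9 and to the ketone carbon C3. C9 carries one hydrogen, and a methylene group links it to C3. N1 bears a hydrogen and closes a three-membered ring with C6 and C9, while C6, C3, the methylene and C9 make up a four-membered ring fused to it. Here is the reaction as drawn: `C[C@@:6]12[C:3](=O)C[C@@H:9]1[NH:1]2>>[H]/[N:1]=[C:6](/C)[C@H:9]1C[C:3]1=O`. Read across the arrow and you see that C9-C3 forms, C6-C3 breaks and N1-C9 breaks, while C6-N1 rises to a double bond. On the right, C3 sits in a three-membered ring with C9 and the methylene.

What would you expect from these structures? The forecaster reasoned that the three-membered ring should open at N1-C9 to begin with, and that only then would C3 start to move. It expected C6-C3 to change earlier than C9-C3, since the growing double bond at C6 would demand the release of C3. The forecaster concluded that the path would run in two stages through one transition state. It judged that the transition state should be central, since neither end should dominate. The forecaster reasoned that the opening of the fused rings should help pay for the barrier.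

Now to the calculation: what follows is electronic energy at B3LYP-D3(BJ)/def2-SVP in the gas phase wherever nothing else is named, with each barrier counted from the minimum at the reactant end of the path. Charges are IAO charges and bond orders are Wiberg bond orders in the IAO basis.

Keep your eye on C9, C3 and N1: 26% into the stretch of the path in which the bonds change, the electronic energy at B3LYP-D3(BJ)/def2-SVP in the gas phase stands at 42.8 kcal/mol above the minimum at the reactant end of the path; C9-C3 is 1.89 Å long (bond order 0.16), C6-C3 is 1.53 Å long (0.92), N1-C9 is 1.90 Å long (0.82).

Where does the transition state lie? The transition state comes at 69% of the stretch of the path in which the bonds change. The blind forecast that the transition state would be central does not hold: judged by how far the bond changes have come, the transition state is late.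

How high is the climb? The calculation finds a barrier in electronic energy above the minimum at the reactant end of the path at ωB97M-V/def2-TZVP//B3LYP-D3(BJ)/def2-SVP in the gas phase that comes to 85.9 kcal/mol. The path itself has a barrier in electronic energy above the minimum at the reactant end of the path at B3LYP-D3(BJ)/def2-SVP in the gas phase that comes to 81.1 kcal/mol. The blind forecast of 38.0 kcal/mol for the barrier in electronic energy above the minimum at the reactant end of the path at B3LYP-D3(BJ)/def2-SVP in the gas phase came out 43.1 kcal/mol too low.

Do the bonds change together or one after the other? The blind forecast that the path would run in two stages does not hold: along the path the bonds change in one stage. Bond by bond, N1-C9 reaches half of its change at 56% of the stretch of the path in which the bonds change, C9-C3 reaches half of its change at 61% of that stretch, and C6-C3 reaches half of its change at 75% of that stretch. Now compare the two bonds that break: at the transition state, C6-C3 is less advanced than N1-C9. For the two bonds at C3, the blind forecast that C6-C3 would change before C9-C3 along the path has the numbers leaning against it: they put C9-C3 ahead, though not by enough on every measure for a firm call.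

Finally, turn to C6 and C3 once more: 98% into the stretch of the path in which the bonds change, the electronic energy at B3LYP-D3(BJ)/def2-SVP in the gas phase stands at 52.2 kcal/mol above the minimum at the reactant end of the path; C9-C3 is 1.46 Å long (bond order 0.94), C6-C3 is 1.90 Å long (0.20), N1-C9 is 2.36 Å long (0.04). At 98% of that stretch the path is not yet at its end: the energy there lies 50.7 kcal/mol above the minimum at the product end of the path. The step has a reaction energy of 1.5 kcal/mol in electronic energy between the minima at the two ends of the path at B3LYP-D3(BJ)/def2-SVP in the gas phase.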